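One bond has to be made and two broken in `COc1ccc(C[CH2:1][C:8](=O)[CH:4]=[N+:5]=[N-:7])cc1>>COc1ccc(C[CH2:1][CH:4]=[C:8]=O)cc1.[N:5]#[N:7]`: C1-C4 forms, while C1-C8 and C4-N5 break. Read the drawing from the left: a methoxy group on a benzene ring, a methylene carbon, then the methylene carbon C1, then the carbonyl carbon C8. C8 holds its oxygen and is bonded to C4. C4 carries one hydrogen and the diazo group, with N5 bonded to it and N7 at the outer end; as drawn, N5 has the plus charge and N7 the minus charge. C1 has to change partners, from C8 to C4. N5 and N7 leave as `N#N`. The other product is `COc1ccc(C[CH2:1][CH:4]=[C:8]=O)cc1`, where C8-C4 rises to a double bond. The ring, the methoxy group and the other methylene carbon stay as they are in the drawing.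

As drawn, from left to right, this step is a Wolff rearrangement.

For anyone planning around this step, the open matters are the height of the path, the place of its top and the sequence of the bonds. Unless something else is named, an energy here is an electronic energy at B3LYP-D3(BJ)/def2-SVP in the gas phase, and a barrier is counted from the minimum at the reactant end of the path. Bond orders are Wiberg bond orders in the IAO basis.

Look at C4-N5 and at the gap between C1 and C4: 27% into the stretch of the path in which the bonds change, the electronic energy at B3LYP-D3(BJ)/def2-SVP in the gas phase stands at 42.8 kcal/mol above the minimum at the reactant end of the path; C1-C4 is 2.33 Å long (bond order 0.10), C1-C8 is 1.56 Å long (0.87), C4-N5 is 1.98 Å long (0.43).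

How high is the top of the path? The calculation gives a barrier of 44.1 kcal/mol in electronic energy above the minimum at the reactant end of the path at B3LYP-D3(BJ)/def2-SVP in the gas phase. Beside that figure stands a barrier of 34.2 kcal/mol in electronic energy above the minimum at the reactant end of the path at ωB97M-V/def2-TZVP//B3LYP-D3(BJ)/def2-SVP in the gas phase.

Where does the transition state lie? The transition state comes at 38% of the stretch of the path in which the bonds change, and judged by how far the bond changes have come, the transition state is early.

How does C4-N5 stand against the two bonds at C1 at the transition state? C4-N5 is further along than C1-C4 at the transition state, and C4-N5 is further along than C1-C8 at the transition state.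

Do the bonds change together or one after the other? Along the path C4-N5 changes before C1-C4, and along the path C4-N5 changes before C1-C8. Along the path the bonds change in one stage.

Taking each bond in turn, C4-N5 is half changed at 17% of the stretch of the path in which the bonds change, C1-C8 is half changed at 60% of that stretch, and C1-C4 is half changed at 63% of that stretch.

The bonds at C1 are the ones to check next: 97% into the stretch of the path in which the bonds change, the electronic energy at B3LYP-D3(BJ)/def2-SVP in the gas phase stands at 2.0 kcal/mol below the minimum at the reactant end of the path; C1-C4 is 1.58 Å long (bond order 0.90), C1-C8 is 2.14 Å long (0.09), C4-N5 is 2.92 Å long (0.00). At 97% of that stretch the path is not yet at its end: the energy there lies 22.3 kcal/mol above the minimum at the product end of the path. In the calculation, the step has a -24.3 kcal/mol reaction energy in electronic energy between the minima at the two ends of the path at B3LYP-D3(BJ)/def2-SVP in the gas phase. On the same geometries the more reliable ωB97M-V/def2-TZVP gives this step a reaction energy of -33.9 kcal/mol.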